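`C[C:5]#[C:4]C.COc1cccc([S:3][OH:9])c1`

The bonds C5-H9, C4-S3 and O9-H9 are the ones to make or break in `C[C:5]#[C:4]C.COc1cccc([S:3][OH:9])c1>>COc1cccc([S@:3](/[C:4](C)=[CH:5]/C)=[O:9])c1`.

The step drawn here, read from left to right, is a syn addition of a sulfenic acid to an alkyne over five centres, giving the vinyl sulfoxide.

What are the two molecules? The alkyne `C[C:5]#[C:4]C` has C4 and C5 joined by a triple bond, and each of these two carbons bears one methyl group. The sulfenic acid `COc1cccc([S:3][OH:9])c1` has S3 bonded to an aromatic ring and to O9, and O9 bears H9. The ring carries a methoxy group meta to S3.

Which bonds change, and between which atoms? H9 is the acid's hydrogen: the O9-H9 bond breaks, and the C5-H9 bond forms at one alkyne carbon. At the other alkyne carbon, the C4-S3 bond forms.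

What is new in the product `C/[CH:5]=[C:4](\C)[S@:3](=[O:9])c1cccc(OC)c1`? C4 now bears S3 beside its methyl group, and C5 bears the former H9 beside its methyl group, with a double bond drawn between C4 and C5. S3 carries the aromatic ring, C4 and a doubly bonded O9.

In this class two molecules meet at the saddle point; its barriers here are measured from the separated molecules, at B3LYP-D3(BJ)/def2-SVP, on that level's own geometries and harmonic frequencies, each gas ideal at 1 atm, 298.15 K. Three terms lead from the electronic barrier to the free energy of activation: zero-point energy, thermal enthalpy, and minus the temperature times the entropy, each as a change. The electronic barrier of this step, 9.5 kcal/mol, becomes 20.5 kcal/mol in free energy: the correction amounts to +11.0 kcal/mol. +13.2 kcal/mol is the entropy term by itself: where two molecules moved and turned freely, one unit does so at the saddle point, and the rest has become vibration.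

In the 338 steps counted for this class the median correction is +10.7 kcal/mol, four in five from +9.4 kcal/mol to +12.2 kcal/mol; this step's correction lies inside that range. Once 10.7 kcal/mol was added, the electronic barrier came within the margin, 1.5 kcal/mol, of the barrier in free energy in at least four of five counted steps; estimate a further step likewise. Checked on this step itself: 20.2 kcal/mol from the rule, 20.5 kcal/mol from the calculation, a distance of 0.3 kcal/mol, inside the margin.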